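The new bonds in `CS(=O)(=O)/[CH:5]=[CH:1]/[CH:6]=[CH2:2].FC(F)[CH:4]=[O:9]>>CS(=O)(=O)[C@H:5]1[CH:1]=[CH:6][CH2:2][O:9][C@@H:4]1C(F)F` are C5-C4 and C2-O9. No drawn bond breaks outright: C5-C1, C6-C2 and C4-O9 each drop to a single bond, and C1-C6 rises to a double bond. As drawn, from left to right, this step is a hetero-Diels-Alder reaction of a diene with a heterodienophile. C5 carries the methylsulfonyl group, C4 carries the difluoromethyl group, and C2 is the methylene end of the four-carbon chain. O9 closes onto C2, so the drawn product is a six-membered ring of C5, C1, C6, C2, O9 and C4.

The saddle point and the minima on both sides were optimised at B3LYP-D3(BJ)/def2-SVP, and each further level is a single point on those geometries. At the saddle point the reacting atoms form a ring of six atoms, and the arrangement is exo, with difluoromethyl as the reference group. How high is the barrier, how much energy does the step set free, and how far do both numbers differ from level to level?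

The level is B3LYP-D3(BJ)/def2-SVP in the gas phase, the energies are given in electronic energy and a barrier is counted from the separated molecules, unless something else is named. The calculation gives a barrier of 11.8 kcal/mol at B3LYP-D3(BJ)/def2-SVP in the gas phase, in electronic energy, above the separated molecules. The step as a whole carries a reaction energy of -38.6 kcal/mol at B3LYP-D3(BJ)/def2-SVP in the gas phase, in electronic energy, between the separate, relaxed molecules of the two sides.

What happens when only the basis set changes? The first single point keeps the functional of the optimisation and replaces its basis set. That level yields a barrier of 20.4 kcal/mol at B3LYP-D3(BJ)/def2-TZVP//B3LYP-D3(BJ)/def2-SVP in the gas phase, in electronic energy, above the separated molecules. The step as a whole now carries a reaction energy of -26.7 kcal/mol at B3LYP-D3(BJ)/def2-TZVP//B3LYP-D3(BJ)/def2-SVP in the gas phase, in electronic energy, between the separate, relaxed molecules of the two sides. From B3LYP-D3(BJ)/def2-SVP to B3LYP-D3(BJ)/def2-TZVP//B3LYP-D3(BJ)/def2-SVP the barrier, counted from the separated molecules, rises by 8.6 kcal/mol; both barriers are in electronic energy in the gas phase.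

Which numbers come with another functional on that basis set? Two further levels share it. One of them brings a barrier of 18.2 kcal/mol at PBE0-D3(BJ)/def2-TZVP//B3LYP-D3(BJ)/def2-SVP in the gas phase, in electronic energy, above the separated molecules. Its counterpart for the whole step is a reaction energy of -36.4 kcal/mol at PBE0-D3(BJ)/def2-TZVP//B3LYP-D3(BJ)/def2-SVP in the gas phase, in electronic energy, between the separate, relaxed molecules of the two sides. From B3LYP-D3(BJ)/def2-SVP to PBE0-D3(BJ)/def2-TZVP//B3LYP-D3(BJ)/def2-SVP the barrier, counted from the separated molecules, rises by 6.4 kcal/mol; both barriers are in electronic energy in the gas phase. The other brings a barrier of 22.0 kcal/mol at ωB97M-V/def2-TZVP//B3LYP-D3(BJ)/def2-SVP in the gas phase, in electronic energy, above the separated molecules. For the whole step it brings a reaction energy of -34.2 kcal/mol at ωB97M-V/def2-TZVP//B3LYP-D3(BJ)/def2-SVP in the gas phase, in electronic energy, between the separate, relaxed molecules of the two sides. From B3LYP-D3(BJ)/def2-SVP to ωB97M-V/def2-TZVP//B3LYP-D3(BJ)/def2-SVP the barrier, counted from the separated molecules, rises by 10.2 kcal/mol; both barriers are in electronic energy in the gas phase.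

Two levels remain. One differs from the optimisation in both functional and basis set, and it assigns a barrier of 18.3 kcal/mol at M06-2X/6-311+G(d,p)//B3LYP-D3(BJ)/def2-SVP in the gas phase, in electronic energy, above the separated molecules. For the whole step it assigns a reaction energy of -38.0 kcal/mol at M06-2X/6-311+G(d,p)//B3LYP-D3(BJ)/def2-SVP in the gas phase, in electronic energy, between the separate, relaxed molecules of the two sides. From B3LYP-D3(BJ)/def2-SVP to M06-2X/6-311+G(d,p)//B3LYP-D3(BJ)/def2-SVP the barrier, counted from the separated molecules, rises by 6.5 kcal/mol; both barriers are in electronic energy in the gas phase. The last one keeps the basis set of the optimisation and replaces the functional. That level assigns a barrier of 17.2 kcal/mol at ωB97X-D/def2-SVP//B3LYP-D3(BJ)/def2-SVP in the gas phase, in electronic energy, above the separated molecules. The whole step then comes to a reaction energy of -43.0 kcal/mol at ωB97X-D/def2-SVP//B3LYP-D3(BJ)/def2-SVP in the gas phase, in electronic energy, between the separate, relaxed molecules of the two sides. From B3LYP-D3(BJ)/def2-SVP to ωB97X-D/def2-SVP//B3LYP-D3(BJ)/def2-SVP the barrier, counted from the separated molecules, rises by 5.4 kcal/mol; both barriers are in electronic energy in the gas phase.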